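Which bonds change when this diazo compound meets this alkyne, and what is attached to each reacting atom?

Start with the groups at the reacting atoms. In `COC(=O)[C:3](C#N)=[N+:4]=[N-:8]`, C3 bears a methyl ester group and a cyano group, and a double bond joins it to N4. N4 is joined in turn to the terminal nitrogen N8, and the drawing puts a formal positive charge on N4 and a formal negative charge on N8. In `[CH:2]#[C:1]C(F)(F)F`, the triple bond C2-C1 has a trifluoromethyl group on C1 and a hydrogen on C2. With the atoms labelled, the reaction is `COC(=O)[C:3](C#N)=[N+:4]=[N-:8].FC(F)(F)[C:1]#[CH:2]>>COC(=O)[C@:3]1(C#N)[N:4]=[N:8][C:1](C(F)(F)F)=[CH:2]1`.

As drawn, from left to right, this step is a 1,3-dipolar cycloaddition of a diazo compound to an alkyne.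

Now take the product bond by bond. C3-C2 forms, joining the diazo carbon to the hydrogen-bearing end of the alkyne. N8-C1 forms as well, joining the terminal nitrogen to the alkyne carbon that bears the trifluoromethyl group. These two new bonds close a five-membered ring of C3, N4, N8, C1 and C2. C3-N4 drops to a single bond, and C3 now has four single bonds: to the ester carbon, the cyano carbon, N4 and C2. The product is drawn with a defined configuration at this stereocentre. C2-C1 drops to a double bond. The formal charges of the drawing are gone from N4 and N8 in the product.

Every barrier is taken from the separated molecules; the geometries are those optimised in the gas phase, and a solvent model enters by single-point energies on them; all barriers rest on electronic energies from B3LYP-D3(BJ)/def2-SVP. In the gas phase this step's barrier is 14.7 kcal/mol; in a conductor-like polarizable continuum model of toluene it is 15.8 kcal/mol; the shift with the change of medium is +1.1 kcal/mol. Taking the 739 counted steps of the class together, the same change of medium shifts the barrier by +1.0 kcal/mol in the median, and by +0.1 kcal/mol to +1.7 kcal/mol in eight of ten; this step belongs to those counted and lies within that span. Should a further step of the class come up, to get the barrier in the conductor-like model of toluene, add 1.0 kcal/mol to the one in the gas phase, the margin being 0.9 kcal/mol, the span's greatest distance from the median; no error of a continuum model is in that margin, only the spread of the shift; more than half of the median shift is margin here (0.9 kcal/mol of 1.0 kcal/mol): the direction carries to a further step, the size much less so. For the step at hand, 14.7 kcal/mol plus 1.0 kcal/mol gives 15.7 kcal/mol; the barrier computed in the conductor-like model of toluene is 15.8 kcal/mol; the gap, 0.1 kcal/mol, lies inside the margin; the barrier in the gas phase, left as it is, lies 1.1 kcal/mol from the value computed in the conductor-like model of toluene.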